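In `[H]/N=C(/N)[CH2:5]/[C:8]([OH:6])=[CH:7]/C>>[H]/N=C(/N)[CH2:5][CH:7](C)/[C-:8]=[O+:6]/[H]` the bond to be made is C5-C7 and the bond to be broken is C5-C8. The bonds that change in this step: a carbon-carbon bond forms, a carbon-carbon bond breaks, a carbon-oxygen single bond becomes a double bond and a carbon-carbon double bond becomes a single bond; the members of its class, steps that start from one molecule, drawn from a public data set and recomputed here, share this pattern. For the class it counts which bonds change and which of them share an atom, nothing else in the molecule; no member has more than 10 non-hydrogen atoms.

The reactant is an enol that carries an amidine group. C8 bears the hydroxyl oxygen O6 and is double-bonded to C7, and C7 bears one hydrogen and a methyl group. C5 is a methylene carbon with two hydrogens, and it links C8 to the amidine carbon, which holds an imine nitrogen with its hydrogen and an amino group. The three carbons C5, C8 and C7 lie in an open chain in the reactant, with C8 in the middle. The methylene carbon C5 is bonded to C8 in the reactant and to the neighbouring C7 in the product. At the saddle point three of the four labelled atoms form a ring, and the fourth lies outside it. In the product, C7 is a saturated carbon bearing C5, C8, a methyl group and one hydrogen. C8 is bonded only to C7 and O6 and carries a formal negative charge, while O6 is double-bonded to C8 and carries a formal positive charge.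

B3LYP-D3(BJ)/def2-SVP, gas phase, for energies, geometries and harmonic frequencies alike; in this class one molecule passes through the saddle point, and both barriers count from the minimum at the reactant end of the path. The energy that vibrations keep at absolute zero, the zero-point energy, differs between starting point and saddle point: that difference is added to the electronic barrier. This step has an electronic barrier of 79.1 kcal/mol; with zero-point energy it stands at 77.4 kcal/mol: a correction of -1.7 kcal/mol. Among 65 steps of this class the correction runs from -2.5 kcal/mol to -1.4 kcal/mol in four cases of five, with -1.9 kcal/mol as its median; the step told here lies inside that range. With only the electronic barrier of a further step in hand: take off 1.9 kcal/mol, keep 0.6 kcal/mol as margin; at least four of five counted steps lay inside. Here: 79.1 kcal/mol less 1.9 kcal/mol leaves 77.2 kcal/mol, against 77.4 kcal/mol computed: 0.2 kcal/mol apart, inside the margin.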